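Let us write the step on the board and read it slowly: `C/[CH:1]=[C:7](/C)[O:2][B:3](C)C.[CH2:5]=[O:9]>>C[C@H:1]([C:7](C)=[O:2])[CH2:5][O:9][B:3](C)C`.

The forecaster thought these two molecules highly favourable for the step. The step drawn here, read from left to right, is an aldol addition of a boron enolate to an aldehyde over a ring of six in which boron passes from the enolate's oxygen to the aldehyde's. Partner A is `C/[CH:1]=[C:7](/C)[O:2][B:3](C)C`, which bears C1, O2, B3 and C7, and partner B is `[CH2:5]=[O:9]`, which bears C5 and O9.

Before we go on with that line of thought, let us read the atoms off the drawing. C1 carries a methyl group and a double bond to C7. C7 carries a methyl group and O2, and O2 is tied to B3, which bears two methyl groups. In partner B, C5 is joined to O9 by a double bond. In the drawing C1-C5 forms and B3-O9 forms, and O2-B3 breaks. Along the path C7-O2 rises to a double bond, while C1-C7 and O9-C5 each drop to a single bond.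

Now back to the forecaster at the board. The forecaster reasoned that a boron carrying two methyl groups should be a strong and small Lewis acid. Such a boron would bind O9 readily and would strongly activate the carbonyl group of partner B. Partner B was thought to be the most electrophilic aldehyde imaginable. The forecaster concluded that so reactive a pair should pay chiefly for bringing two molecules together and freezing the ring. A boat-shaped ring should add an eclipsing penalty of its own.

The forecaster also argued that a strongly exothermic addition in one motion should have an early transition state. C1-C5 would still be long there, and O2-B3 would just be starting to stretch from its normal single-bond distance.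

That is as far as structures can take anyone, so let us turn to the calculation and begin with the energy. We need common ground for every energy we write down. Barriers are counted from the separated molecules; unless something else is named they are given in free energy (harmonic, 1 atm), in the gas phase, at ωB97M-V/def2-TZVP//B3LYP-D3(BJ)/def2-SVP. Over the whole step the calculation assigns a -18.3 kcal/mol reaction energy in free energy (harmonic, 1 atm) between the separate, relaxed molecules of the two sides at ωB97M-V/def2-TZVP//B3LYP-D3(BJ)/def2-SVP in the gas phase. And how high is the pass between the two sides? In the calculation, the barrier in free energy (harmonic, 1 atm) above the separated molecules in the gas phase, always with the saddle point and the minima on both sides as optimised at B3LYP-D3(BJ)/def2-SVP, comes to 17.0 kcal/mol at B3LYP-D3(BJ)/def2-SVP, 24.4 kcal/mol at B3LYP/6-31G(d), 16.6 kcal/mol at M06-2X/6-31G(d), 19.8 kcal/mol at ωB97X-D/def2-SVP and 21.2 kcal/mol at ωB97M-V/def2-TZVP. The blind forecast of 19.0 kcal/mol for the barrier in free energy (harmonic, 1 atm) above the separated molecules at ωB97M-V/def2-TZVP//B3LYP-D3(BJ)/def2-SVP in the gas phase was 2.2 kcal/mol too low.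

What is that pass made of? We can split the saddle point into its two partners and ask what each one pays to take its shape. The electronic distortion energy of partner A at B3LYP-D3(BJ)/def2-SVP in the gas phase, 39.9 kcal/mol, is larger than that of partner B, 5.5 kcal/mol. Against that price stands an electronic interaction energy of -44.9 kcal/mol between the two distorted partners at the transition state at B3LYP-D3(BJ)/def2-SVP in the gas phase. Let us also put the frontier orbitals on the board, with the HOMO of partner A at -6.3 eV at B3LYP-D3(BJ)/def2-SVP and the LUMO of partner B at -1.3 eV at B3LYP-D3(BJ)/def2-SVP. Which pairing of orbitals lies closer? The gap from the HOMO of partner A to the LUMO of partner B at B3LYP-D3(BJ)/def2-SVP, 5.1 eV, is smaller than the gap from the HOMO of partner B to the LUMO of partner A at B3LYP-D3(BJ)/def2-SVP, 7.8 eV.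

Now the geometry. The reacting atoms form a ring of six atoms, and the shape is a boat: at the saddle point the six lie roughly as in the boat form of cyclohexane. Take the new carbon-carbon bond from its finished form, where the product carries a C1-C5 distance of 1.53 Å at the product end of the path. Back at the saddle point, the optimised structure has a C1-C5 distance of 2.46 Å at the transition state. The forecast of 2.20 Å for C1-C5 was 0.26 Å too short.

Next comes the bond that breaks, which enters with an O2-B3 distance of 1.38 Å at the reactant end of the path. The saddle point has an O2-B3 distance of 1.54 Å at the transition state. The forecast of 1.50 Å for O2-B3 was 0.04 Å too short, which counts as a hit.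

Boron now has two oxygens to consider. At that atom, O2-B3 at the transition state, 1.54 Å, is shorter than B3-O9, 1.61 Å. The finished bond to O9 comes out with a B3-O9 distance of 1.36 Å at the product end of the path.

Distances alone are awkward to compare between bonds of different kinds, so we want a second measure, and it needs one convention. By bond order is meant the Wiberg bond order in the IAO basis, by charge the IAO charge, at B3LYP-D3(BJ)/def2-SVP. For the two bonds that form, the calculation has a C1-C5 bond order of 0.24 at the transition state and a B3-O9 bond order of 0.65. The bond that breaks keeps an O2-B3 bond order of 0.75. Around the rest of the ring we can write a C7-O2 bond order of 1.20, a C1-C7 bond order of 1.51 and an O9-C5 bond order of 1.52.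

Let us turn those orders into progress along the path. C1-C5 has covered 24% of the way to its product bond order. B3-O9 has covered 51% of the way to its product bond order, and O2-B3 has covered 36% of the way to its product bond order. Set side by side, the two new bonds give one clear statement: at the transition state, B3-O9 is further along than C1-C5.

Where, then, does the saddle point stand on the way from one side to the other? On average the three forming and breaking bonds stand at 37% of their change in bond order at the transition state. The blind forecast that the transition state would be early holds: the transition state is early.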